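In `C[C@:4](N)([OH:9])[CH2:3][CH:6]=O` the carbon C4 bears four different neighbours: a methyl group, an amino group, the hydroxyl oxygen O9 and the methylene carbon C3. C3 in turn is joined to the aldehyde carbon C6, whose carbonyl oxygen takes no part in the bond changes. The products are `C[C:4](N)=[CH2:3]` and `O=[CH:6][OH:9]`. Reading one side against the other, C6-O9 forms, C3-C6 breaks and C4-O9 breaks, while C4-C3 rises to a double bond. The hydroxyl hydrogen is drawn on O9 on both sides of the arrow, so no proton has to move. The reacting atoms O9, C4, C3 and C6 make up a ring of four atoms at the transition state.

A forecaster who saw only these structures reasoned as follows. The step was read as an oxygen shift from C4 to C6 coupled to a carbon-carbon cleavage, and a four-centre rearrangement of this sort was expected to carry a large barrier. Two groups were expected to bring some relief. The amino group on C4 should stabilise positive charge building up there as the oxygen departs, with a further small contribution expected from the methyl group. The aldehyde carbon should take up the incoming oxygen as an electrophile would. These effects were expected to pull the barrier below that of a bare four-centre shift, while the small ring and the need to stretch a strong carbon-carbon bond were expected to keep it high. For the geometry, the forecaster expected charge separation at C4 to let the old carbon-oxygen bond stretch a good way, and expected the new carbon-oxygen bond to be partly made. With the forming and the breaking coordinates both thought to lie roughly midway, the transition state was placed as central.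

The geometry was optimised with B3LYP-D3(BJ)/def2-SVP in the gas phase. At this level, the path runs in one stage. The saddle point shows C6-O9 at 1.70 Å and C3-C6 at 1.61 Å and C4-O9 at 2.11 Å at the transition state. For reference, the starting minimum has a C4-O9 distance of 1.43 Å at the reactant end of the path and a C3-C6 distance of 1.51 Å, and the path ends with a C6-O9 distance of 1.35 Å at the product end of the path. The bond orders put a scale on these lengths: C4-O9 has come 73% of the way from its reactant to its product Wiberg bond order at the transition state, and C6-O9 has come 50% of the way from its reactant to its product Wiberg bond order. The carbon-carbon bond is in a different position: C3-C6 has come 18% of the way from its reactant to its product Wiberg bond order. As for the sequence, along the path C3-C6 lags behind C4-O9, and along the path C3-C6 lags behind C6-O9. The average over the ring comes out as a mean progress of 47% over the three forming and breaking bonds (by Wiberg bond order) at the transition state. On the question of charge at the departure site, the calculation gives C4 carrying an IAO charge of 0.33 e at the reactant end of the path and C4 carrying an IAO charge of 0.32 e at the transition state. The migrating oxygen appears as O9 carrying an IAO charge of -0.56 e at the reactant end of the path and as O9 carrying an IAO charge of -0.65 e at the transition state. For the energies this level gives a barrier of 40.4 kcal/mol in electronic energy above the minimum at the reactant end of the path and a reaction energy of -2.6 kcal/mol in electronic energy.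

The guesses can now be taken one at a time. On the energy, the forecast of 48.0 kcal/mol for the barrier in electronic energy came out 7.6 kcal/mol too high. On the forming bond, the blind forecast of 1.85 Å for C6-O9 at the transition state came out 0.15 Å too long, which counts as a hit. On the breaking carbon-oxygen bond, the forecast of 2.05 Å for C4-O9 came out 0.06 Å too short, which counts as a hit. On the place of the saddle point along the path, the blind forecast that the transition state would be central holds: the transition state is central.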